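`O=[N+]([O-])c1ccc([C:6]2=[CH:5][C:9](=O)[C@H:4]2Cl)cc1`

The reactant is a ring of four carbons. C6 carries the nitrophenyl group, C5 carries a hydrogen, C9 is the carbonyl carbon, and C4 carries a chlorine and a hydrogen. C4 is bonded to C9 on one side and to C6 on the other, and C5 and C6 share the double bond of the ring.

What changes between the two sides? The step runs as drawn: `O=[N+]([O-])c1ccc([C:6]2=[CH:5][C:9](=O)[C@H:4]2Cl)cc1>>O=[N+]([O-])c1ccc(/[C:6]([CH:5]=[C:9]=O)=[CH:4]/Cl)cc1`. C9-C4 breaks, so the ring opens. C6-C4 rises to a double bond, C9-C5 rises to a double bond, and C5-C6 drops to a single bond. The step drawn here, read from left to right, is an electrocyclic ring opening of a cyclobutenone to a vinylketene.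

Where were the structures found? The saddle point and the minima on both sides were optimised at B3LYP-D3(BJ)/def2-SVP in gas phase, and every other level here is a single point on those structures. How high is the barrier at the level of the geometry, and how far does the number differ from level to level? Energies are given in electronic energy at B3LYP-D3(BJ)/def2-SVP in the gas phase, unless something else is named, and a barrier is counted from the reactant at its lowest located minimum. For this step the calculation finds a barrier in electronic energy above the reactant at its lowest located minimum at B3LYP-D3(BJ)/def2-SVP in the gas phase that comes to 32.3 kcal/mol. Beside it stands a -2.2 kcal/mol reaction energy in electronic energy between the separate, relaxed molecules of the two sides at B3LYP-D3(BJ)/def2-SVP in the gas phase.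

What comes out at B3LYP/6-31G(d)? The step has a barrier in electronic energy above the reactant at its lowest located minimum at B3LYP/6-31G(d)//B3LYP-D3(BJ)/def2-SVP in the gas phase that comes to 32.8 kcal/mol. Reactant and product show a 0.7 kcal/mol reaction energy in electronic energy between the separate, relaxed molecules of the two sides at B3LYP/6-31G(d)//B3LYP-D3(BJ)/def2-SVP in the gas phase. Set against B3LYP-D3(BJ)/def2-SVP, B3LYP/6-31G(d)//B3LYP-D3(BJ)/def2-SVP moves the barrier, counted from the reactant at its lowest located minimum, by 0.4 kcal/mol, which counts as about the same, both in electronic energy in the gas phase.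

What of PBE0-D3(BJ)/def2-SVP, which keeps the basis set of the geometry's own level? Here the step has a barrier in electronic energy above the reactant at its lowest located minimum at PBE0-D3(BJ)/def2-SVP//B3LYP-D3(BJ)/def2-SVP in the gas phase that comes to 35.1 kcal/mol. Alongside it comes a 1.7 kcal/mol reaction energy in electronic energy between the separate, relaxed molecules of the two sides at PBE0-D3(BJ)/def2-SVP//B3LYP-D3(BJ)/def2-SVP in the gas phase. Set against B3LYP-D3(BJ)/def2-SVP, PBE0-D3(BJ)/def2-SVP//B3LYP-D3(BJ)/def2-SVP raises the barrier, counted from the reactant at its lowest located minimum, by 2.8 kcal/mol, both in electronic energy in the gas phase.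

And PBE0-D3(BJ)/def2-TZVP, which differs from that level in the basis set alone? The same saddle point now carries a barrier in electronic energy above the reactant at its lowest located minimum at PBE0-D3(BJ)/def2-TZVP//B3LYP-D3(BJ)/def2-SVP in the gas phase that comes to 33.3 kcal/mol. The two sides show a 0.6 kcal/mol reaction energy in electronic energy between the separate, relaxed molecules of the two sides at PBE0-D3(BJ)/def2-TZVP//B3LYP-D3(BJ)/def2-SVP in the gas phase. Set against B3LYP-D3(BJ)/def2-SVP, PBE0-D3(BJ)/def2-TZVP//B3LYP-D3(BJ)/def2-SVP moves the barrier, counted from the reactant at its lowest located minimum, by 0.9 kcal/mol, which counts as about the same, both in electronic energy in the gas phase.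

Two levels remain, and they share one basis set. What does M06-2X/6-311+G(d,p) give? The calculation has a barrier in electronic energy above the reactant at its lowest located minimum at M06-2X/6-311+G(d,p)//B3LYP-D3(BJ)/def2-SVP in the gas phase that comes to 34.2 kcal/mol. With it goes a -1.4 kcal/mol reaction energy in electronic energy between the separate, relaxed molecules of the two sides at M06-2X/6-311+G(d,p)//B3LYP-D3(BJ)/def2-SVP in the gas phase. Set against B3LYP-D3(BJ)/def2-SVP, M06-2X/6-311+G(d,p)//B3LYP-D3(BJ)/def2-SVP raises the barrier, counted from the reactant at its lowest located minimum, by 1.9 kcal/mol, both in electronic energy in the gas phase.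

What, then, does ωB97X-D/6-311+G(d,p) give? The step has a barrier in electronic energy above the reactant at its lowest located minimum at ωB97X-D/6-311+G(d,p)//B3LYP-D3(BJ)/def2-SVP in the gas phase that comes to 35.8 kcal/mol. Reactant and product show a 1.6 kcal/mol reaction energy in electronic energy between the separate, relaxed molecules of the two sides at ωB97X-D/6-311+G(d,p)//B3LYP-D3(BJ)/def2-SVP in the gas phase. Set against B3LYP-D3(BJ)/def2-SVP, ωB97X-D/6-311+G(d,p)//B3LYP-D3(BJ)/def2-SVP raises the barrier, counted from the reactant at its lowest located minimum, by 3.5 kcal/mol, both in electronic energy in the gas phase.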